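`C[Si](C)(C)C[C:5]1=[CH:1][CH2:7][O:8][S@:2](=O)[CH2:3]1`

The bonds that have to be broken are C3-S2 and C7-O8, and those that have to be made up to double bonds are C3-C5, C1-C7 and O8-S2, in the reaction `C[Si](C)(C)C[C:5]1=[CH:1][CH2:7][O:8][S@:2](=O)[CH2:3]1>>C[Si](C)(C)C[C:5]([CH:1]=[CH2:7])=[CH2:3].O=[S:2]=[O:8]`. The step drawn here, read from left to right, is a retro-hetero-Diels-Alder loss of sulfur dioxide from a sultine to a diene. The reactant `C[Si](C)(C)C[C:5]1=[CH:1][CH2:7][O:8][S@:2](=O)[CH2:3]1` is a six-membered ring, and read round the ring its atoms run C5, C1, C7, O8, S2, C3 and back to C5. C5 and C1 carry the one carbon-carbon double bond of the ring. C5 bears the trimethylsilylmethyl group, a methylene that joins C5 to a silicon with three methyl groups, and C1 bears one hydrogen. C7 and C3 are both methylene carbons: C7 stands between C1 and O8, C3 between S2 and C5. O8 has two single bonds, one to C7 and one to S2. S2 stands between O8 and C3, carries a further, unlabelled oxygen by a double bond outside the ring, and is a stereocentre, drawn with one defined configuration. C3-S2 and C7-O8 are the two bonds that break, so the ring opens at two places and falls into two fragments. C5-C1 drops to a single bond. C3-C5 rises to a double bond, and so does C1-C7. O8-S2 rises to a double bond as well. The new diene `C[Si](C)(C)C[C:5]([CH:1]=[CH2:7])=[CH2:3]` has C3 and C7 as methylene ends, with the trimethylsilylmethyl group on C5, and `O=[S:2]=[O:8]` is sulfur dioxide, with two double bonds on S2. Geometries from B3LYP-D3(BJ)/def2-SVP; on them electronic energies in the gas phase, barriers from the reactant at its lowest located minimum. +3.9 kcal/mol: by so much this step's barrier moves from B3LYP-D3(BJ)/def2-SVP, 20.0 kcal/mol, to ωB97M-V/def2-TZVP, 23.9 kcal/mol. Of its class 82 steps are computed alike: for them that move has a median of +5.3 kcal/mol, and eight of ten lie between +3.5 kcal/mol and +8.0 kcal/mol: this step lies inside that span. Add the class's median to a barrier at B3LYP-D3(BJ)/def2-SVP: in eight of ten or more of these steps the sum lay within 2.7 kcal/mol of the barrier at ωB97M-V/def2-TZVP; on a next step of the class allow for as much. For this step too the sum came within the allowance: 25.3 kcal/mol, 1.4 kcal/mol from its barrier at ωB97M-V/def2-TZVP; without the median added the miss is 3.9 kcal/mol; this step is itself among the 82 steps counted.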